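`C=CC[N:9]=[N+:4]=[N-:5].C[C:1](C=O)=[CH2:8]`

Both reactions start from the same azide, `C=CCN=[N+]=[N-]`, and both join it to an alkene whose C8 is a terminal methylene and whose C1 carries a methyl group. The formyl member is drawn as `C=CC[N:9]=[N+:4]=[N-:5].C[C:1](C=O)=[CH2:8]>>C=CC[N:9]1[N:4]=[N:5][C@:1](C)(C=O)[CH2:8]1`, and the acetyl member as `C=CC[N:9]=[N+:4]=[N-:5].CC(=O)[C:1](C)=[CH2:8]>>C=CC[N:9]1[N:4]=[N:5][C@@:1](C)(C(C)=O)[CH2:8]1`. In each reaction N9-C8 forms and N5-C1 forms, and the product holds a five-membered ring, with the allyl group still on N9 and its carbon-carbon double bond untouched. C8-C1 drops to a single bond in the same step, as does N9-N4.

One thing differs: the group on C1. The formyl member has a hydrogen on the carbonyl carbon, and the acetyl member has a methyl group in that position. The group as a whole is attached to C1, one of the atoms that gains a bond, and the carbonyl carbon, where the two groups differ, is next to C1.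

Three questions are open. What does this exchange do to the barrier? Does the transition state respond at N5-C1, the new bond at the substituted carbon, or at N9-C8, the new bond at the methylene end? And where does each reaction end?

The setting, unless another is named: electronic energy, ωB97M-V/def2-TZVP//B3LYP-D3(BJ)/def2-SVP, the gas phase, with a barrier measured from the separated molecules. In the calculation, going from the formyl member to the acetyl member lowers the barrier in electronic energy above the separated molecules at ωB97M-V/def2-TZVP//B3LYP-D3(BJ)/def2-SVP in the gas phase by 1.7 kcal/mol, from 17.7 kcal/mol to 16.0 kcal/mol.

For the transition states, by bond order is meant the Wiberg bond order in the IAO basis, at B3LYP-D3(BJ)/def2-SVP. The group stands on C1. At that carbon the question is the length of the new bond to N5: N5-C1 at the transition state of the acetyl member, 2.30 Å, is shorter than that bond at the transition state of the formyl member, 2.34 Å. The other new bond, at the methylene end, comes next, with the progress of the two forming bonds and the evenness of their change: the two members are about the same in the N9-C8 distance, the mean share of their change in bond order that the two forming bonds have made and the synchronicity, all at the transition state.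

Within each computed structure, the two new bonds can also be set beside each other: N5-C1 at the transition state of the formyl member, 2.34 Å, is longer than N9-C8, 2.02 Å, and N9-C8 at the transition state of the acetyl member, 2.04 Å, is shorter than N5-C1, 2.30 Å. As for the position along the path, the transition state is early in both members.

At the far end of the step, with both products formed, the reaction energy in electronic energy between the separate, relaxed molecules of the two sides at ωB97M-V/def2-TZVP//B3LYP-D3(BJ)/def2-SVP in the gas phase for the formyl member, -27.7 kcal/mol, is higher than that for the acetyl member, -30.4 kcal/mol. One further pair of barriers remains: the barrier in electronic energy above the separated molecules at B3LYP-D3(BJ)/def2-SVP in the gas phase for the acetyl member, 8.4 kcal/mol, is lower than that for the formyl member, 10.1 kcal/mol.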